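`N#CC[N:9]=[N+:3]=[N-:1].c1ccc(CC[C:7]#[CH:8])cc1`

Five atoms matter here, and I start with their ring: N9, N3 and N1 from one partner, C7 and C8 from the other. Here is the step as drawn: `N#CC[N:9]=[N+:3]=[N-:1].c1ccc(CC[C:7]#[CH:8])cc1>>N#CC[n:9]1[n:3][n:1][c:7](CCc2ccccc2)[cH:8]1`. The step drawn here, read from left to right, is a 1,3-dipolar cycloaddition of an azide to an alkyne.

I take the partners one at a time. The azide `N#CC[N:9]=[N+:3]=[N-:1]` holds the chain N9, N3, N1. N9 carries a methylene group, and that methylene carries the cyano group. N3 bears the formal plus charge. N1 bears the formal minus charge. N9-N3 and N3-N1 are both drawn double. Now the alkyne `[CH:8]#[C:7]CCc1ccccc1`. C8 is its open end, with one hydrogen on it. C7 is the inner alkyne carbon, and it carries two methylene groups and then a phenyl ring. C8-C7 is drawn triple.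

Now the product `N#CC[n:9]1[cH:8][c:7](CCc2ccccc2)[n:1][n:3]1`. I trace its ring atom by atom: N9 to N3, N3 to N1, N1 to C7, C7 to C8, C8 back to N9. That makes a ring of five atoms, three nitrogens and two carbons. So I commit to this: two bonds form, N9-C8 and N1-C7. The methylene with its cyano group stays on N9. The chain with its phenyl ring stays on C7. The hydrogen stays on C8.

I fix my scale before I walk the path: here the level is B3LYP-D3(BJ)/def2-SVP in the gas phase, energies are told in electronic energy and a barrier is measured from the complex of the two partners, save where something else is named. Bond orders are Wiberg bond orders in the IAO basis and charges are IAO charges. The path runs in one stage.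

I put my eye on the pair N9 and C8, and on the pair N1 and C7. 2% into the stretch of the path in which the bonds change, the electronic energy at B3LYP-D3(BJ)/def2-SVP in the gas phase stands at 16.6 kcal/mol above the complex of the two partners; N9-C8 is 2.47 Å long (bond order 0.07), N1-C7 is 2.52 Å long (0.07).

Where does the transition state lie? 29% of the stretch of the path in which the bonds change lies before the transition state. How high does it stand? I get a barrier of 23.1 kcal/mol at B3LYP-D3(BJ)/def2-SVP in the gas phase, in electronic energy, above the complex of the two partners. Beside it I set a barrier of 27.1 kcal/mol at ωB97M-V/def2-TZVP//B3LYP-D3(BJ)/def2-SVP in the gas phase, in electronic energy, above the complex of the two partners. How far have the two forming bonds come at that place? At the transition state the two forming bonds stand, on average, at 22% of their change in bond order; under 40% counts as early and over 60% as late, so it is early; the per cent of the stretch measures something else, the place on the way. What lengths do N9-C8 and N1-C7 have there? 29% into the stretch of the path in which the bonds change, the electronic energy at B3LYP-D3(BJ)/def2-SVP in the gas phase stands at 23.1 kcal/mol above the complex of the two partners; N9-C8 is 2.20 Å long (bond order 0.27), N1-C7 is 2.18 Å long (0.29).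

I stay with N9-C8 and N1-C7 and walk on along the path. 97% into that stretch the energy stands at -49.4 kcal/mol; N9-C8 is 1.45 Å long (bond order 1.16), N1-C7 is 1.41 Å long (1.23). From the point at 97% of that stretch the energy has 12.8 kcal/mol yet to fall to the minimum at the product end of the path. For the step I note a reaction energy of -62.2 kcal/mol at B3LYP-D3(BJ)/def2-SVP in the gas phase, in electronic energy, between the minima at the two ends of the path.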